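On seeing `COC(=O)C[C:4]#[N+:3][S-:2].O=C[CH:6]=[CH2:1]>>COC(=O)C[C:4]1=[N:3][S:2][C@H:6](C=O)[CH2:1]1`, the forecaster reasoned that a linear dipole should add across a carbon-carbon double bond and close a five-membered ring.

As drawn, from left to right, this step is a 1,3-dipolar cycloaddition of a nitrile sulfide to an alkene. Partner A is `COC(=O)C[C:4]#[N+:3][S-:2]`, which bears S2, N3 and C4, and partner B is `[CH2:1]=[CH:6]C=O`, which bears C1 and C6.

Read the drawing the way you read any scheme. Partner A is a chain of three atoms, S2, N3 and C4, with a triple bond between N3 and C4, a positive charge on N3 and a negative charge on S2. C4 also carries a methylene group that leads on to a methyl ester. Partner B is a three-carbon aldehyde. C1 is the bare methylene end of its double bond, and C6 is the alkene carbon that carries the aldehyde group. Two bonds form, C4-C1 and S2-C6. In the drawn product the ring runs through C4, N3, S2, C6 and C1, with a double bond between C4 and N3 and a single bond between C1 and C6. The ester side chain stays on C4 and the aldehyde group stays on C6.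

The forecaster pictured partner A as electron rich and partner B as electron poor. The forecaster reasoned that the main push of electrons should run from the dipole toward the alkene. The forecaster judged C1 to be the electrophilic site and mistook C4 for the nucleophilic one, which in a nitrile sulfide is the sulfur. On that premise, C4 and C1 should make the closer contact at the transition state. The forecaster reasoned that large, soft sulfur would make long bonds, so S2-C6 should stay distant at the saddle point. The forecaster judged the dipole to be reactive and short-lived. The barrier should reflect that reactivity. The transition state should look like the separated partners more than the ring, and it should be early.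

Now to the calculation. The transition state on this path has the aldehyde carbonyl group s-cis to the reacting C1-C6 double bond. The optimised structure has a single imaginary frequency of 322i cm-1. Along the path the bonds change in one stage.

Start with the carbon-carbon contact. The saddle point has C4-C1 at 2.22 Å at the transition state. The forecast of 2.25 Å for C4-C1 is 0.03 Å longer than the calculated value and counts as a hit. The product ring has C4-C1 at 1.52 Å at the product end of the path.

Next comes the sulfur contact. The saddle point has S2-C6 at 2.86 Å at the transition state. The forecast of 2.60 Å for S2-C6 is 0.26 Å shorter than the calculated value. The product ring has S2-C6 at 1.88 Å at the product end of the path.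

What about the bonds themselves? The bond orders are of Wiberg's kind, in the IAO basis and the charges are IAO charges, at B3LYP-D3(BJ)/def2-SVP. The new links stand at C4-C1 with a bond order of 0.28 at the transition state and S2-C6 with a bond order of 0.18. The links already present in the partners stand at C4-N3 with a bond order of 2.18 and C1-C6 with a bond order of 1.62. Put as progress, C4-C1 stands at 28% of its change in bond order, and S2-C6 stands at 18% of its change in bond order. The two forming bonds have made 23% of their change in bond order on average. The blind forecast that the transition state would be early holds: the transition state is early.

Turning to the motion across the saddle point, C4-C1 makes up 87% of the stretching of the two forming bonds in the imaginary mode, and S2-C6 makes up 13% of the stretching of the two forming bonds in the imaginary mode.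

Now the energies. Unless something else is named, an energy here is an electronic energy at ωB97M-V/def2-TZVP on geometries from B3LYP-D3(BJ)/def2-SVP in the gas phase, and a barrier is counted from the complex of the two partners. The next question for a chemist is what it costs to bend the two molecules into shape. The electronic distortion energy of partner B at B3LYP-D3(BJ)/def2-SVP in the gas phase, 4.5 kcal/mol, is smaller than that of partner A, 13.6 kcal/mol. Set beside those costs stands an electronic interaction energy of -20.7 kcal/mol between the two distorted partners at the transition state at B3LYP-D3(BJ)/def2-SVP in the gas phase.

The orbitals of the two partners come next. Partner A has the HOMO of partner A at -5.8 eV at B3LYP-D3(BJ)/def2-SVP and the LUMO of partner A at -0.6 eV at B3LYP-D3(BJ)/def2-SVP. Partner B has the HOMO of partner B at -7.2 eV at B3LYP-D3(BJ)/def2-SVP and the LUMO of partner B at -2.1 eV at B3LYP-D3(BJ)/def2-SVP. The gap from the HOMO of partner B to the LUMO of partner A at B3LYP-D3(BJ)/def2-SVP, 6.6 eV, is larger than the gap from the HOMO of partner A to the LUMO of partner B at B3LYP-D3(BJ)/def2-SVP, 3.8 eV. On charge, partner A has given up 0.11 e of charge at the transition state, and partner B has taken up 0.11 e of charge at the transition state.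

The step as a whole comes with a reaction energy in electronic energy between the minima at the two ends of the path at ωB97M-V/def2-TZVP//B3LYP-D3(BJ)/def2-SVP in the gas phase that comes to -46.3 kcal/mol.

That leaves the number a chemist wants: how high is the climb? With the saddle point and the minima on both sides kept as optimised at B3LYP-D3(BJ)/def2-SVP, the barrier in electronic energy above the complex of the two partners in the gas phase comes to 7.4 kcal/mol at B3LYP-D3(BJ)/def2-SVP, 7.5 kcal/mol at B3LYP-D3(BJ)/6-31G(d), 12.3 kcal/mol at M06-2X/6-311+G(d,p), 11.3 kcal/mol at ωB97X-D/def2-TZVP and 11.2 kcal/mol at ωB97M-V/def2-TZVP. The blind forecast of 11.0 kcal/mol for the barrier in electronic energy above the complex of the two partners at ωB97M-V/def2-TZVP//B3LYP-D3(BJ)/def2-SVP in the gas phase lies 0.2 kcal/mol under the calculated value and counts as a hit.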